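In `C[B:8](C)[O:6][CH:9]=[CH2:7].CC(C)([N+](=O)[O-])[CH:4]=[O:2]>>CC(C)([N+](=O)[O-])[C@H:4]([CH2:7][CH:9]=[O:6])[O:2][B:8](C)C` the bonds that have to be made are C7-C4 and B8-O2, and the one that has to be broken is O6-B8. As drawn, from left to right, this step is an aldol addition of a boron enolate to an aldehyde over a ring of six in which boron passes from the enolate's oxygen to the aldehyde's. Two molecules stand on the left. The boron enolate `C[B:8](C)[O:6][CH:9]=[CH2:7]` is a vinyl group on oxygen: C9 carries O6, and C7 is the methylene end. B8 holds O6 and two methyl groups. The aldehyde `CC(C)([N+](=O)[O-])[CH:4]=[O:2]` has its carbonyl in C4 and O2, and C4 carries one hydrogen and a carbon that bears two methyl groups and a nitro group. The carbon next to C4 has no hydrogen on it. One molecule stands on the right, `CC(C)([N+](=O)[O-])[C@H:4]([CH2:7][CH:9]=[O:6])[O:2][B:8](C)C`. C7-C4 is the new carbon-carbon bond, joining the methylene end of the enolate to the carbonyl carbon of the aldehyde. O2-C4 drops to a single bond, and O2 carries boron through the new bond B8-O2. On the enolate's side, C7-C9 drops to a single bond and C9-O6 rises to a double bond. C9 and O6 now make an aldehyde group, and C7 is a methylene group between C4 and C9. C4 is a stereocentre in the product, drawn with one configuration. Throughout this class two molecules become one; each reaction energy is the difference between the separate, relaxed molecules of the two sides: what the product side has, less what the reactant side has; a single level serves throughout, B3LYP-D3(BJ)/def2-SVP in the gas phase, for geometries and harmonic frequencies too; 298.15 K, every species an ideal gas at 1 atm; the entropy term means minus the temperature times the entropy of the product side less that of the reactant side, so lost entropy shows as a plus. In electronic energy the reaction energy is -30.6 kcal/mol, in free energy -13.8 kcal/mol: this step's correction comes to +16.8 kcal/mol. By itself the entropy term is +14.0 kcal/mol: of two molecules' translation and rotation only one molecule's is left in the product; the rest of the correction, +2.8 kcal/mol, is zero-point energy and thermal enthalpy. Class aside, over 30,148 computed steps in which two molecules become one, none larger than 28 non-hydrogen atoms, the correction has a median of +18.1 kcal/mol, and four in five lie between +16.0 kcal/mol and +19.8 kcal/mol; a step of an unknown class can go by the rule by the count of molecules: add 18.1 kcal/mol to its electronic reaction energy, with a margin of 2.1 kcal/mol. That margin comes from the classes counted, most of them cycloadditions, and does not hold for every class: many steps that join two molecules add only about 15 kcal/mol. In this class by itself 70 steps are counted: a median correction of +16.3 kcal/mol, with four in five from +15.0 kcal/mol to +16.9 kcal/mol; this step's own correction lies inside that range. The reaction energy in free energy of a further step of this class is estimated as its electronic reaction energy plus 16.3 kcal/mol, the margin being 1.3 kcal/mol, and at least four in five of the counted corrections lie that near the median; such a margin covers the correction alone and says nothing of how accurate either reaction energy is. For this step the count of molecules alone leads to -12.5 kcal/mol, the calculation to -13.8 kcal/mol: a gap of 1.3 kcal/mol, inside the count's margin of 2.1 kcal/mol. By the class's median, -30.6 kcal/mol plus 16.3 kcal/mol, the estimate for this step is -14.3 kcal/mol: a gap of 0.5 kcal/mol to the computed -13.8 kcal/mol, inside the class's margin of 1.3 kcal/mol; on this step the class's rule is the closer of the two.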